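Question: which bonds are lost and which are new in the step `O=[C:8]1[O:3][C@H:4]2[CH:5]=[CH:11][C@:7]1(C(F)(F)F)[CH:10]=[C:1]2CO>>O=[C:8]=[O:3].OC[c:1]1[cH:4][cH:5][cH:11][c:7](C(F)(F)F)[cH:10]1`, and how large is its reaction energy?

C7, one bridgehead of the reactant `O=[C:8]1[O:3][C@H:4]2[CH:5]=[CH:11][C@:7]1(C(F)(F)F)[CH:10]=[C:1]2CO`, carries the trifluoromethyl group and is bonded to the carbonyl carbon C8. C4, the other bridgehead, carries a hydrogen and is bonded to the ring oxygen O3, and the neighbouring ring carbon C1 carries the hydroxymethyl group. The step drawn here, read from left to right, is a retro-Diels-Alder loss of carbon dioxide from the bicyclic adduct of a 2-pyrone and an alkyne.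

Three bridges of two atoms each join C7 and C4: C8 with O3, C11 with C5, and C10 with C1. The reactant is one molecule. The product side has two: `O=C=O`, which is carbon dioxide, and `OCc1cccc(C(F)(F)F)c1`, a benzene ring with the trifluoromethyl and hydroxymethyl groups meta to each other.

Two bonds break, C7-C8 and C4-O3, and no bond forms between atoms that were unbonded on the reactant side. O3-C8 rises to a double bond in carbon dioxide. The six carbons C1, C4, C5, C7, C10 and C11 form one ring, drawn with two double bonds on the reactant side and as a benzene ring on the product side. In it, C7-C11, C7-C10, C5-C4 and C4-C1, drawn single in the reactant, gain double-bond character. C11-C5 and C10-C1 are drawn double in the reactant and stand in the benzene ring in the product. The reactant has two stereocentres, C4 and C7, and neither atom is a stereocentre on the product side.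

Geometries, harmonic frequencies and energies are all computed at B3LYP-D3(BJ)/def2-SVP in the gas phase; both reaction energies are taken between the separate, relaxed molecules of the two sides, the reactant side's energy being taken off the product side's; throughout this class one molecule becomes two; free energies are for ideal gases at 298.15 K, each species at 1 atm. For this step the calculation gives a reaction energy of -48.3 kcal/mol in electronic energy and of -62.9 kcal/mol in free energy: its correction is -14.6 kcal/mol. One molecule ends as two, so vibration has turned into free motion: the entropy term alone comes to -13.9 kcal/mol; the remaining -0.7 kcal/mol of the correction comes from zero-point energy and thermal enthalpy. Over all 8,144 computed steps in which one molecule becomes two, whatever their class, none larger than 24 non-hydrogen atoms, the corrections centre on a median of -15.1 kcal/mol, with four in five between -17.1 kcal/mol and -13.3 kcal/mol; a step of an unknown class can go by this: take 15.1 kcal/mol off its electronic reaction energy, give or take 2.0 kcal/mol. That margin comes from the steps counted, most of which lose a small molecule, and does not hold for every class: many steps that split a molecule take off about 18 kcal/mol. -13.5 kcal/mol is the median correction of 367 counted steps of this one class; four in five of them lie from -14.4 kcal/mol to -12.9 kcal/mol; the step told here stands under that range. On a further step of the class the estimate of the reaction energy in free energy is its electronic reaction energy less 13.5 kcal/mol, give or take 0.9 kcal/mol, that range's farthest reach from its median; both margins are on the correction between the two kinds of energy, neither on the level's own error. This step by the coarser rule: -63.4 kcal/mol, against -62.9 kcal/mol from the calculation, a gap of 0.5 kcal/mol, inside that rule's margin of 2.0 kcal/mol. The class's rule on this step: -48.3 kcal/mol less 13.5 kcal/mol gives -61.8 kcal/mol, 1.1 kcal/mol from the computed -62.9 kcal/mol, outside the class's margin of 0.9 kcal/mol; on this step the rule by the count of molecules is the closer of the two.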